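Let us put on the board what the forecaster had in front of it: the structures, the bonds that change, the level and the medium, but no number of the calculation, no energy, no length and no charge. We write the reaction as drawn: `CO/[CH:8]=[CH:7]/[CH:1]=[CH:9]/C.FC[CH:6]=[O:2]>>CO[C@@H:8]1[CH:7]=[CH:1][C@H:9](C)[C@H:6](CF)[O:2]1`. As drawn, from left to right, this step is a hetero-Diels-Alder reaction of a diene with a heterodienophile. Reading the labels, partner A is `C/[CH:9]=[CH:1]/[CH:7]=[CH:8]/OC`, which bears C1, C7, C8 and C9, and partner B is `[O:2]=[CH:6]CF`, which bears O2 and C6.

We walk along the chain of partner A. C8 carries the methoxy group and is doubly bonded to C7, C7 is singly bonded to C1, and C1 is doubly bonded to C9, which bears the methyl group. In partner B, C6 is doubly bonded to O2 and also carries the fluoromethyl group. Two bonds form, C9-C6 and C8-O2, so a six-membered ring closes with O2 in it. C9-C1, C7-C8 and C6-O2 each drop to a single bond, and C1-C7 rises to a double bond.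

Now we follow the forecaster's thinking from that drawing. The forecaster reasoned that the methoxy group on C8 would push electron density along the chain and make C9 the most nucleophilic carbon. It reasoned that the fluoromethyl group would make C6 a good electrophile. The forecaster expected C9-C6 to be close to bonded at the transition state. It expected C8-O2 to remain a clearly longer contact. The forecaster argued that the polar match of the two partners would ease the climb. It reasoned that a neutral reaction with no acid on the carbonyl would still have a real barrier to cross. The forecaster concluded that only a fraction of the bond formation would have taken place at the top, so the transition state should be early.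

We leave that on the board and open the calculation. Along the whole reaction coordinate, the path runs in one stage. We take the two new contacts one at a time, beginning with the carbon-carbon one. The optimised structure has C9-C6 measuring 1.99 Å at the transition state. The forecast of 2.05 Å for C9-C6 came out 0.06 Å too long, which counts as a hit. On the oxygen side of the ring we find C8-O2 measuring 2.14 Å. The forecast of 2.50 Å for C8-O2 came out 0.36 Å too long. For scale, the new ring ends with C9-C6 measuring 1.54 Å at the product end of the path and C8-O2 measuring 1.41 Å.

Lengths are one measure, and electrons give us another. Bond orders are Wiberg bond orders in the IAO basis and charges are IAO charges, at B3LYP-D3(BJ)/def2-SVP. At the saddle point we read C9-C6 with a bond order of 0.49 at the transition state and C8-O2 with a bond order of 0.26. The old framework of partner A shows C1-C7 with a bond order of 1.46, C9-C1 with a bond order of 1.34 and C7-C8 with a bond order of 1.37. In partner B we read C6-O2 with a bond order of 1.41. C9-C6 stands at 50% of its change in bond order, and C8-O2 stands at 26% of its change in bond order. The two forming bonds have made 38% of their change in bond order on average. The blind forecast that the transition state would be early holds: this is an early transition state.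

What has happened to the charge by then? Partner A has given up 0.30 e of charge at the transition state, and partner B has taken up 0.30 e of charge at the transition state. Atom by atom, we set O2 with a charge of -0.39 e at the reactant end of the path beside O2 with a charge of -0.52 e at the transition state. On the ring carbon that receives O2, we set C8 with a charge of 0.08 e at the reactant end of the path beside C8 with a charge of 0.20 e at the transition state.

Next we write the frontier orbitals of the separate molecules on the board. Partner A has the HOMO of partner A at -5.5 eV at B3LYP-D3(BJ)/def2-SVP and the LUMO of partner A at -0.4 eV at B3LYP-D3(BJ)/def2-SVP. Partner B has the HOMO of partner B at -7.5 eV at B3LYP-D3(BJ)/def2-SVP and the LUMO of partner B at -1.3 eV at B3LYP-D3(BJ)/def2-SVP. The gap from the HOMO of partner B to the LUMO of partner A at B3LYP-D3(BJ)/def2-SVP, 7.1 eV, is larger than the gap from the HOMO of partner A to the LUMO of partner B at B3LYP-D3(BJ)/def2-SVP, 4.1 eV.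

That leaves the energies. Energies are given in electronic energy at ωB97M-V/def2-TZVP//B3LYP-D3(BJ)/def2-SVP in the gas phase and a barrier is counted from the separated molecules, unless something else is named. Between the two ends of the path stands a reaction energy of -30.7 kcal/mol between the separate, relaxed molecules of the two sides, in electronic energy at ωB97M-V/def2-TZVP//B3LYP-D3(BJ)/def2-SVP in the gas phase. What does it cost to bring each partner into its shape at the top, and what do we get back from their contact? The 26.9 kcal/mol of electronic energy to distort partner A, the 15.9 kcal/mol of electronic energy to distort partner B and the electronic interaction energy of -32.6 kcal/mol between them add up to the barrier of 10.2 kcal/mol in electronic energy above the separated molecules at B3LYP-D3(BJ)/def2-SVP in the gas phase. For the climb itself, our final figure is a barrier that comes to 15.8 kcal/mol above the separated molecules, in electronic energy at ωB97M-V/def2-TZVP//B3LYP-D3(BJ)/def2-SVP in the gas phase. The blind forecast of 19.5 kcal/mol for the barrier in electronic energy above the separated molecules at ωB97M-V/def2-TZVP//B3LYP-D3(BJ)/def2-SVP in the gas phase came out 3.7 kcal/mol too high.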